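A: The problem: take `[H]/N=C(\C)[C:2](=C)/[C:1](=[CH:7]\C)[NH2:3]>>[H]/N=C(\C)[C:2](=C)[CH:7](C)[C-:1]=[NH2+:3]`. How high is the barrier, and what are the lengths of the forming and the breaking bond at the transition state? Energies are given in electronic energy at B3LYP-D3/TZVP in the gas phase, unless something else is named, and a barrier is counted from the reactant as the data set optimised it on its own. The energies are the RGD1 data set's own, at B3LYP-D3/TZVP; the set assigned the saddle point to this reaction with a trained classifier and reports no path followed from it at a DFT level; bond orders and charges are ours, at B3LYP-D3(BJ)/def2-SVP on the data set's geometries.

B: Read the structures before any number. What is bonded to what in the reactant?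

A: C1 bears the amino nitrogen N3, it is doubly bonded to C7, and it is singly bonded to C2. C2 is the carbon with the terminal methylene group and the imine carbon on it. C7 carries a methyl group and one hydrogen.

B: And in the product?

A: C2 sits on C7, and C1 has two neighbours only, C7 and N3. The drawing puts a negative formal charge on C1 and a positive one on N3.

B: So which bonds change?

A: C2-C7 forms and C1-C2 breaks. The group on C2 changes its place from C1 to the neighbouring C7. In the drawings, C1-C7 drops to a single bond and C1-N3 rises to a double bond.

B: What kind of transition state does that give?

A: C1, C2 and C7 are the reacting atoms, so they make a ring of three.

B: Then the geometry question is how C2 sits between its two partners in that ring. What are the two distances?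

A: The calculation gives lengths of 1.75 Å for C2-C7 and 1.61 Å for C1-C2 at the transition state.

B: Lengths alone do not say how much each bond has changed. What measure do you use?

A: Bond orders; the bond orders are of Wiberg's kind, in the IAO basis and the charges are IAO charges, at B3LYP-D3(BJ)/def2-SVP on the data set's geometries. On the share of each: C2-C7 has made 59% of its change in bond order at the transition state, and C1-C2 has made 26% of its change in bond order.

B: And the two bonds that only change order?

A: The saddle point shows C1-C7 with a bond order of 1.28 and C1-N3 with a bond order of 1.23.

B: The product is drawn with separated charges and a two-coordinate carbon. What does it cost to get there, and where does the product stand in energy?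

A: For the climb the calculation gives a barrier of 66.1 kcal/mol in electronic energy at B3LYP-D3/TZVP in the gas phase (above the reactant as the data set optimised it on its own). For the two sides it gives a reaction energy in electronic energy at B3LYP-D3/TZVP in the gas phase (between the molecules of the two sides, each as the data set optimised it on its own) that comes to 36.4 kcal/mol.

B: What holds the product against the way back?

A: The calculation gives a reverse barrier of 29.7 kcal/mol in electronic energy at B3LYP-D3/TZVP in the gas phase (above the product as the data set optimised it on its own).

Answer: a barrier of 66.1 kcal/mol in electronic energy at B3LYP-D3/TZVP in the gas phase (above the reactant as the data set optimised it on its own); C2-C7 at 1.75 Å and C1-C2 at 1.61 Å at the transition state.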